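`C/[N:7]=[N+:3](\C)[N-:4]c1ccccc1.FC(F)(F)[C:1]#[CH:6]`

The ring in which the bonds change has five atoms at the saddle point, N7, N3, N4, C6 and C1, and they come from this reaction: `C/[N:7]=[N+:3](\C)[N-:4]c1ccccc1.FC(F)(F)[C:1]#[CH:6]>>C[N:7]1[N:3](C)[N:4](c2ccccc2)[CH:6]=[C:1]1C(F)(F)F`. On the left, N7 carries a methyl group and is doubly bonded to N3, which carries a second methyl group and a formal positive charge. N3 is singly bonded to N4, which carries the phenyl group and a formal negative charge. In the other molecule, C1 bears the trifluoromethyl group, C6 bears a hydrogen, and the two are triply bonded.

Which bonds change? N7-C1 forms at one end and N4-C6 forms at the other, so a ring closes. N7-N3 drops to a single bond, and C1-C6, triple on the left, is drawn as a double bond on the right.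

The step drawn here, read from left to right, is a 1,3-dipolar cycloaddition of an azimine to an alkyne.

How high is the barrier of this step? What do other levels give for the same structures? And how large is each shift against the geometry's own level?

The saddle point and the minima on both sides were optimised at B3LYP-D3(BJ)/def2-SVP in gas phase, and each other level below is a single point on those geometries. The level is B3LYP-D3(BJ)/def2-SVP in the gas phase and the energies are given in electronic energy, unless something else is named; a barrier is counted from the separated molecules. For this step the calculation gives a barrier in electronic energy above the separated molecules at B3LYP-D3(BJ)/def2-SVP in the gas phase that comes to 6.7 kcal/mol.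

Two other levels keep the basis set of the geometry's own level. One of them yields a barrier in electronic energy above the separated molecules at B3LYP/def2-SVP//B3LYP-D3(BJ)/def2-SVP in the gas phase that comes to 15.9 kcal/mol. The second yields a barrier in electronic energy above the separated molecules at ωB97X-D/def2-SVP//B3LYP-D3(BJ)/def2-SVP in the gas phase that comes to 8.8 kcal/mol. A third level, on another basis set, brings a barrier in electronic energy above the separated molecules at ωB97X-D/6-311+G(d,p)//B3LYP-D3(BJ)/def2-SVP in the gas phase that comes to 11.0 kcal/mol. Two levels remain, and they share one basis set. The step then has a barrier in electronic energy above the separated molecules at PBE0-D3(BJ)/def2-TZVP//B3LYP-D3(BJ)/def2-SVP in the gas phase that comes to 9.8 kcal/mol. Its partner on that basis set gives a barrier in electronic energy above the separated molecules at ωB97M-V/def2-TZVP//B3LYP-D3(BJ)/def2-SVP in the gas phase that comes to 10.4 kcal/mol.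

What separates the two sides of the reaction? The geometry's own level returns a reaction energy in electronic energy between the separate, relaxed molecules of the two sides at B3LYP-D3(BJ)/def2-SVP in the gas phase that comes to -63.7 kcal/mol. The next two levels, in the same sequence, give a reaction energy in electronic energy between the separate, relaxed molecules of the two sides at B3LYP/def2-SVP//B3LYP-D3(BJ)/def2-SVP in the gas phase that comes to -55.8 kcal/mol and a reaction energy in electronic energy between the separate, relaxed molecules of the two sides at ωB97X-D/def2-SVP//B3LYP-D3(BJ)/def2-SVP in the gas phase that comes to -71.1 kcal/mol. The third level brings a reaction energy in electronic energy between the separate, relaxed molecules of the two sides at ωB97X-D/6-311+G(d,p)//B3LYP-D3(BJ)/def2-SVP in the gas phase that comes to -63.9 kcal/mol. The pair that shares a basis set has a reaction energy in electronic energy between the separate, relaxed molecules of the two sides at PBE0-D3(BJ)/def2-TZVP//B3LYP-D3(BJ)/def2-SVP in the gas phase that comes to -64.2 kcal/mol and a reaction energy in electronic energy between the separate, relaxed molecules of the two sides at ωB97M-V/def2-TZVP//B3LYP-D3(BJ)/def2-SVP in the gas phase that comes to -64.0 kcal/mol.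

That leaves the shifts of the barrier, level by level, in the same sequence. In electronic energy in the gas phase, the change from B3LYP-D3(BJ)/def2-SVP to B3LYP/def2-SVP//B3LYP-D3(BJ)/def2-SVP raises the barrier, counted from the separated molecules, by 9.2 kcal/mol. On the same basis set, in electronic energy in the gas phase, the change from B3LYP-D3(BJ)/def2-SVP to ωB97X-D/def2-SVP//B3LYP-D3(BJ)/def2-SVP raises the barrier, counted from the separated molecules, by 2.1 kcal/mol. For the third level, in electronic energy in the gas phase, the change from B3LYP-D3(BJ)/def2-SVP to ωB97X-D/6-311+G(d,p)//B3LYP-D3(BJ)/def2-SVP raises the barrier, counted from the separated molecules, by 4.3 kcal/mol. Of the remaining pair, in electronic energy in the gas phase, the change from B3LYP-D3(BJ)/def2-SVP to PBE0-D3(BJ)/def2-TZVP//B3LYP-D3(BJ)/def2-SVP raises the barrier, counted from the separated molecules, by 3.1 kcal/mol. For its partner, in electronic energy in the gas phase, the change from B3LYP-D3(BJ)/def2-SVP to ωB97M-V/def2-TZVP//B3LYP-D3(BJ)/def2-SVP raises the barrier, counted from the separated molecules, by 3.7 kcal/mol.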